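`CC[C:9](=[O:1])/[C:8](c1ccoc1)=[C:5](/C)[O:2][C:4](C)=O`

The question is what exchanging the 3-furyl group on C8 for a chlorine atom does to the shift of an acetyl group from O2 to O1, and to the transition state of that shift.

The two reactants are `CC[C:9](=[O:1])/[C:8](=[C:5](/C)[O:2][C:4](C)=O)c1ccoc1` and `CC[C:9](=[O:1])/[C:8](Cl)=[C:5](/C)[O:2][C:4](C)=O`. In each, C9 carries an ethyl group and the ketone oxygen O1. C5 carries a methyl group and the ester oxygen O2, and O2 holds the acetyl carbon C4. Between C9 and C5 stands C8, and only the group on C8 varies: a 3-furyl ring in one member, a chlorine atom in the other. The labelled reaction of the 3-furyl member is `CC[C:9](=[O:1])/[C:8](c1ccoc1)=[C:5](/C)[O:2][C:4](C)=O>>CC/[C:9]([O:1][C:4](C)=O)=[C:8](\c1ccoc1)[C:5](C)=[O:2]`. O1-C4 forms and O2-C4 breaks. C5-O2 rises to a double bond and O1-C9 drops to a single bond, while C9-C8 rises to a double bond and C8-C5 drops to a single bond. The varied group stands on an atom that neither gains nor loses a bond, and both of that atom's bonds within the chain change order.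

The forecaster pictured C4 held between the two oxygens at the transition state. It reasoned that the bridge would carry partial negative charge and that the acetyl fragment would be partially positive. It thought that chlorine would stabilize that charge by inductive withdrawal and that its small size would suit the compact arrangement. The forecaster argued that the furyl ring could help by conjugation only if it lay coplanar with the bridge. It expected the ring to be forced further out of plane at the transition state, and it reasoned that conjugation present in the reactant would be partly lost on the way. The forecaster concluded that the chloro member should have the lower barrier, and it attached a figure to the gap.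

What follows is electronic energy at ωB97M-V/def2-TZVP on geometries from B3LYP-D3(BJ)/def2-SVP in the gas phase wherever nothing else is named, with each barrier counted from the reactant at its lowest located minimum. On the order of the two members, the blind forecast that the chloro member would have the lower barrier does not hold: the barrier in electronic energy above the reactant at its lowest located minimum at ωB97M-V/def2-TZVP//B3LYP-D3(BJ)/def2-SVP in the gas phase for the 3-furyl member, 13.7 kcal/mol, is lower than that for the chloro member, 14.8 kcal/mol. The blind forecast of 1.5 kcal/mol for the gap by which the chloro member would lie below the other, both barriers taken in electronic energy above the reactant at its lowest located minimum at ωB97M-V/def2-TZVP//B3LYP-D3(BJ)/def2-SVP in the gas phase, came out 2.6 kcal/mol too large. Across the exchange on C8, the barrier in electronic energy above the reactant at its lowest located minimum at ωB97M-V/def2-TZVP//B3LYP-D3(BJ)/def2-SVP in the gas phase of the chloro member lies 1.1 kcal/mol above that of the 3-furyl member.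

Next come the transition states themselves. By bond order is meant the Wiberg bond order in the IAO basis, at B3LYP-D3(BJ)/def2-SVP. The acetyl carbon C4 is the atom in transit, and the two bonds to ask about are O2-C4 and O1-C4. Between these two, O2-C4 and O1-C4 are about equally far along at the transition state of the 3-furyl member. Side by side, the two members are about the same in the mean share of their change in bond order that the two forming and breaking bonds have made, the share of its change in bond order that O1-C4 has made, the share of its change in bond order that O2-C4 has made and the synchronicity, all at the transition state. On the position along the path, the transition state is central in both members. As for where the step ends, the reaction energy in electronic energy between the separate, relaxed molecules of the two sides at ωB97M-V/def2-TZVP//B3LYP-D3(BJ)/def2-SVP in the gas phase for the 3-furyl member, 0.3 kcal/mol, and that for the chloro member, 0.3 kcal/mol, are about the same. A second comparison of the barriers closes the answer: the barrier in electronic energy above the reactant at its lowest located minimum at B3LYP-D3(BJ)/def2-SVP in the gas phase for the 3-furyl member, 12.2 kcal/mol, and that for the chloro member, 12.9 kcal/mol, are about the same.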